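`c1cncc(-[c:3]2nc[cH:1][n:7][n:4]2)c1.COC[C:9]#[CH:5]`

A pyridine ring sits on C3 of the triazine ring and a hydrogen atom on C1, while a methoxymethyl group sits on C9 of the alkyne and a hydrogen atom on its terminal carbon C5: `c1cncc(-[c:3]2nc[cH:1][n:7][n:4]2)c1.COC[C:9]#[CH:5]>>COC[c:9]1[cH:1]cn[c:3](-c2cccnc2)[cH:5]1.[N:7]#[N:4]`. As drawn, from left to right, this step is a Diels-Alder reaction of a triazine or pyridazine with an alkyne in which dinitrogen leaves in the same kinetic step. From the saddle point the path followed at this level leads down to the aromatic ring and dinitrogen and passes the bicyclic adduct's geometry without stopping at a minimum. The left side holds two molecules. The triazine `c1cncc(-[c:3]2nc[cH:1][n:7][n:4]2)c1` has a six-membered ring of three nitrogen and three carbon atoms, in which N4 and N7 are adjacent, C3 is bonded to N4, C1 is bonded to N7, and C3 and C1 stand opposite each other. The alkyne `[CH:5]#[C:9]COC` is a terminal alkyne that is also a methyl ether. The right side also holds two molecules: the disubstituted pyridine `COC[c:9]1[cH:1]cn[c:3](-c2cccnc2)[cH:5]1` and dinitrogen, `[N:7]#[N:4]`. Two bonds are new on the product side. C3-C5 forms between the carbon that bears the pyridine ring and the terminal alkyne carbon. C1-C9 forms between the triazine carbon that bears hydrogen and the alkyne carbon that bears the methoxymethyl group. Two bonds are gone: C3-N4 breaks and N7-C1 breaks. N4 and N7 leave the ring as the dinitrogen molecule, in which N4-N7 is a triple bond. C5-C9, the triple bond of the alkyne, is a ring bond of the product pyridine, whose ring holds five carbon atoms and one nitrogen atom. The class is one in which two molecules become two others; a reaction energy here is the product side's energy less the reactant side's, taken between the separate, relaxed molecules of the two sides; geometries, harmonic frequencies and energies are all computed at B3LYP-D3(BJ)/def2-SVP in the gas phase; free energies are for ideal gases at 298.15 K, each species at 1 atm. The correction of this step is +2.6 kcal/mol: its reaction energy is -99.6 kcal/mol in electronic energy and -97.0 kcal/mol in free energy. By itself the entropy term is +1.2 kcal/mol: no molecule is gained or lost, so little free motion is traded for vibration or back; the rest of the correction, +1.4 kcal/mol, is zero-point energy and thermal enthalpy. Class aside, over 2,071 computed steps in which two molecules become two others, none larger than 23 non-hydrogen atoms, the middle one of the corrections is +1.9 kcal/mol; four in five stay between +0.1 kcal/mol and +3.7 kcal/mol; for a similar step of a class not counted here: add 1.9 kcal/mol to its electronic reaction energy; margin 1.8 kcal/mol. A step run backwards has the opposite correction, though, so that estimate holds only for steps like those counted. In this one class 156 steps are counted: median correction +3.9 kcal/mol, four fifths of them between +2.1 kcal/mol and +4.9 kcal/mol; this step lies inside that range. The reaction energy in free energy of a further step of this class is estimated by its electronic reaction energy plus 3.9 kcal/mol, the margin being 1.8 kcal/mol, as far as that range reaches from the median; neither margin says how accurate a reaction energy is at this level: each measures the spread of the correction. Worked on this step, the rule by the count of molecules gives -97.7 kcal/mol; computed: -97.0 kcal/mol; 0.7 kcal/mol apart, inside the count's margin of 1.8 kcal/mol. By the class's median, -99.6 kcal/mol plus 3.9 kcal/mol, the estimate for this step is -95.7 kcal/mol: a gap of 1.3 kcal/mol to the computed -97.0 kcal/mol, inside the class's margin of 1.8 kcal/mol; of the two the rule by the count of molecules lands nearer.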